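The bonds that have to break in `COC(=O)[C:3]1=[CH:9][C@H:6]2[C@@H](C(N)=O)C[C@@H:4]1[O:5][C:1]2=O>>COC(=O)[C:3]1=[CH:4]C[C@H](C(N)=O)[CH:6]=[CH:9]1.O=[C:1]=[O:5]` are C6-C1 and C4-O5. As drawn, from left to right, this step is a retro-Diels-Alder loss of carbon dioxide from the bicyclic adduct of a 2-pyrone and an alkene. The reactant `COC(=O)[C:3]1=[CH:9][C@@H:6]2[C:1](=O)[O:5][C@H:4]1C[C@@H]2C(N)=O` is built on a carbocycle of six carbon atoms whose opposite corners, C4 and C6, are the bridgeheads, each bearing one hydrogen. Three bridges span these two atoms. One consists of C3 and C9, joined by a double bond; C3 carries the methyl ester group and C9 one hydrogen, with C3 bonded to C4 and C9 bonded to C6. Another consists of a methylene carbon on C4 and a carbon on C6 that carries the primary amide group. The remaining bridge consists of O5 and C1: O5 is bonded to C4, C1 is bonded to C6, and C1 also carries a carbonyl oxygen. With C6-C1 and C4-O5 broken, C3-C4 and C6-C9 each rise to a double bond, and C9-C3, which links them, drops to a single bond. The carbocycle `COC(=O)[C:3]1=[CH:4]C[C@H](C(N)=O)[CH:6]=[CH:9]1` now has two double bonds, and C4 and C6, stereocentres in the reactant, are trigonal carbons that each bear one hydrogen. O5-C1 rises to a double bond, and the former bridge departs as carbon dioxide, `O=C=O`. Electronic energies in the gas phase, barriers from the reactant at its lowest located minimum; both levels on geometries from B3LYP-D3(BJ)/def2-SVP. The barrier of this step: 30.6 kcal/mol at B3LYP-D3(BJ)/def2-SVP; 28.3 kcal/mol at B3LYP-D3(BJ)/def2-TZVP; the move, -2.3 kcal/mol. Of its class 244 steps are computed alike: for them that move has a median of -2.4 kcal/mol, and eight of ten lie between -3.0 kcal/mol and -1.9 kcal/mol: this step lies inside that span. Take the barrier at B3LYP-D3(BJ)/def2-SVP of a next step computed alike and add the median of its class; the barrier at B3LYP-D3(BJ)/def2-TZVP should lie within 0.6 kcal/mol of that: eight of ten or more of the counted steps lay inside. This step's own barriers, 30.6 kcal/mol at B3LYP-D3(BJ)/def2-SVP and 28.3 kcal/mol at B3LYP-D3(BJ)/def2-TZVP, differ by 2.3 kcal/mol; with the median added the sum reads 28.2 kcal/mol and misses by 0.1 kcal/mol: within the allowance. The 244 steps counted include this step. B3LYP-D3(BJ)/def2-TZVP puts this step's barrier too low: on the same geometries ωB97M-V/def2-TZVP gives 37.3 kcal/mol.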